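The bonds that have to be made and broken carry their atom labels in the reaction as drawn: `COC(=O)O[C:1]1=[C:2](OC)[CH2:9][N:5]=[N:4][CH2:3]1>>COC(=O)O[C:1]([C:2](OC)=[CH2:9])=[CH2:3].[N:5]#[N:4]`. The step drawn here, read from left to right, is a retro-Diels-Alder loss of dinitrogen from a 3,6-dihydropyridazine to a diene.

What is the reactant? `COC(=O)O[C:1]1=[C:2](OC)[CH2:9][N:5]=[N:4][CH2:3]1` is a six-membered ring of four carbons and two nitrogens, read round as C1, C2, C9, N5, N4, C3. The ring holds two double bonds: C2-C1 between two carbons and N4-N5 between the two nitrogens. C3 and C9 are methylene carbons. C3 joins N4 to C1, and C9 joins N5 to C2.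

What sits at the reacting atoms? C1 bears the oxygen of a methyl carbonate group, and C2 bears the oxygen of a methoxy group. C3 and C9 carry two hydrogens each. Each nitrogen carries nothing beyond its two ring neighbours.

Which bonds break? Two bonds break: C9-N5 and C3-N4. These are the two carbon-nitrogen bonds of the ring, and the two nitrogens leave it as one fragment.

Which bonds change their order? No bond forms between atoms that are unbonded in the reactant. C9-C2 rises to a double bond, and C1-C3 rises to a double bond. C2-C1 drops to a single bond. N4-N5 rises to a triple bond.

What is new in the products? The ring is gone. The diene `[CH2:9]=[C:2](OC)[C:1](=[CH2:3])OC(=O)OC` is an open chain with methylene ends at C3 and C9, and its two inner carbons bear the methyl carbonate and methoxy groups. Beside it stands dinitrogen, `N#N`, as a separate molecule.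

In this class one molecule passes through the saddle point; level, geometries and harmonic frequencies: B3LYP-D3(BJ)/def2-SVP, gas phase; both barriers count from the reactant at its lowest located minimum. Added here is the change in zero-point energy, the energy that a molecule's vibrations keep even at absolute zero. The barrier goes from 11.5 kcal/mol in electronic energy to 9.7 kcal/mol with zero-point energy: by -1.8 kcal/mol. 337 reactions of the class are counted: their median correction is -1.8 kcal/mol, and four of five run from -2.0 kcal/mol to -1.6 kcal/mol. A margin of 0.2 kcal/mol around the electronic barrier less 1.8 kcal/mol took in at least four in five of these reactions: keep it for a further reaction. For this reaction the median correction gives 9.7 kcal/mol, the computed barrier 9.7 kcal/mol: a gap of 0.0 kcal/mol, inside the margin.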